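Study notes, this step as drawn: `O=C([C@H]([C@H](O)C)C)[C@@H]1[C@@H:6]2[C@H](OC1)O[C@H]([C@H]2C)C.[N:7]1(C(c2c(C1=O)cccc2)=O)[O:5]>>O1[C@H]([C@H]([C:6]2[C@@H]1OC[C@@H]2C(=O)[C@H]([C@@H](C)O)C)C)C.O=C1c2ccccc2C(=O)[N:7]1[OH:5]`.

The forecaster's first thought on seeing the structures was that C6, a tertiary ring-fusion carbon, would have no directly activating group. The forecaster was given the structures, the bonds that change, the method and what was asked, and no number. The forecaster reasoned that the oxygens and the carbonyl group sat one atom away from C6. A radical at C6 should therefore gain only the usual benefit of tertiary substitution. The forecaster also argued that the nearby acetal oxygens and the ketone would slightly reduce the hydridic character of H6, and that this would disfavour attack by an electrophilic oxyl radical.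

The forecaster judged H6-O5 in the hydroxy imide to be weaker than C6-H6, an unactivated tertiary bond to carbon. The step should then be endothermic. An endothermic transfer should have a somewhat late transition state, with H6 closer to O5 than to C6. The forecaster expected C6-H6 to be stretched and H6-O5 to be the shorter of the two distances.

The forecaster pictured the two partners held by contacts between the imide and the substrate. Some of this binding should be lost as the radical oxygen moved in on the hydrogen, and that loss should raise the barrier. The forecaster concluded with one figure for the barrier and one length for each of the two bonds.

As drawn, the step is a hydrogen atom transfer to the phthalimide N-oxyl radical.

A neural network potential named OrbMol v2 provided the energies and structures. The potential was built to copy ωB97M-V with def2-TZVPD. A small network taught on like steps at the potential's target DFT level corrected each electronic energy.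

Numbers mean gas-phase electronic energy, counted from the complex of both partners.

Height comes up for checking now: the step comes out with a barrier of 26.6 kcal/mol. The blind forecast of 19.0 kcal/mol for the barrier came out 7.6 kcal/mol too low. The barrier counts from a single conformer and arrangement of the partners, and a lower one is not ruled out.

For the energy balance of the step, the calculation finds an energy change of 17.7 kcal/mol, between the two end minima, where the products stay together as one complex.

Now the geometry, carbon side to begin with: the optimised structures have C6-H6 measuring 1.09 Å at the reactant end and C6-H6 measuring 1.38 Å at the transition state. The forecast of 1.31 Å for C6-H6 came out 0.07 Å too short.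

The imide has a length worth noting too, with an N7-O5 separation of 1.25 Å in the path's first minimum, N7-O5 measuring 1.33 Å at the transition state and N7-O5 measuring 1.36 Å at the end of the path.

Last comes the oxygen side, where the computed structures give H6-O5 at 0.99 Å at the end of the path and H6-O5 measuring 1.17 Å at the transition state. The guess of 1.21 Å for H6-O5 came out 0.04 Å too long. Electronic energies include no zero-point energy, while a hydrogen moves in this step. The drawing leaves out a hydrogen bond from the former H6 to a hydroxyl oxygen, present at the end. The drawing leaves out a hydrogen bond from a hydroxyl hydrogen that stays on its atom to a carbonyl oxygen (two bonds from N7), present at all three points.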